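`C[C:5](Cl)=[C:1]=O.CCC(C)=[C:3]=[O:6]`

Which of C5-C3, C1-O6, C5-C1 and C3-O6 have to be made, and which have to be broken, in `C[C:5](Cl)=[C:1]=O.CCC(C)=[C:3]=[O:6]>>CC/C(C)=[C:3]1\[C@:5](C)(Cl)[C:1](=O)[O:6]1`? As drawn, from left to right, this step is a [2+2] cycloaddition of two ketenes to a 4-alkylidene beta-lactone (the diketene type).

C5-C3 forms and C1-O6 forms. These are the two new bonds, and each of them joins one ketene to the other. The remaining two bonds are double bonds as drawn, and neither of them breaks: C5-C1 drops to a single bond and C3-O6 drops to a single bond, so both pairs of atoms stay bonded.

What does the first molecule bring? `C[C:5](Cl)=[C:1]=O` is a ketene in which C5 carries a methyl group and a chlorine atom and is double-bonded to C1. C1 is the central carbon of this ketene, and its other double bond goes to an oxygen that has no label.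

What does the second molecule bring? `CCC(C)=[C:3]=[O:6]` is also a ketene. Its central carbon is C3, double-bonded on one side to O6 and on the other to an unlabelled carbon that carries an ethyl group and a methyl group.

Which double bond of each ketene takes part? In the first ketene it is the carbon-carbon double bond, between C5 and C1. In the second it is the carbon-oxygen double bond, between C3 and O6. The carbon-carbon double bond of the second ketene remains.

What is new in the product? `CC/C(C)=[C:3]1\[C@:5](C)(Cl)[C:1](=O)[O:6]1` holds a four-membered ring of C3, C5, C1 and O6. C5 is now a stereocentre with its methyl group and chlorine atom, C1 is the carbonyl carbon of the lactone, and C3 bears the alkylidene double bond outside the ring.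

Barriers from the separated molecules, in electronic energy, in the gas phase, on geometries optimised at B3LYP-D3(BJ)/def2-SVP. At M06-2X/def2-TZVP this step's barrier is 22.9 kcal/mol, at ωB97M-V/def2-TZVP 20.9 kcal/mol: a move by -2.0 kcal/mol. Of its class 266 steps are computed alike: for them that move has a median of -0.9 kcal/mol, and eight of ten lie between -1.8 kcal/mol and -0.3 kcal/mol: this step lies under the lower end of that span. Add the class's median to a barrier at M06-2X/def2-TZVP: in eight of ten or more of these steps the sum lay within 0.9 kcal/mol of the barrier at ωB97M-V/def2-TZVP; on a next step of the class allow for as much. For this step the sum is 22.0 kcal/mol and the barrier at ωB97M-V/def2-TZVP 20.9 kcal/mol: 1.1 kcal/mol apart, outside the allowance.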